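`C=[C:7](C)[NH2:1].N[CH:3]=[CH2:8]`

Student: How high is the barrier when the amino group of one enamine moves onto the other while the two carbon skeletons join, and what does the saddle point look like?

Tutor: Let me begin with what somebody said who saw only the drawings. The forecaster thought at once of a four-centre group transfer. It reasoned that so small a ring should lie well above the separated molecules. The forecaster argued that some relief would come from polarisation, with C8 attacking C7 and the lone pair of N1 closing onto C3. It expected the amino group on C3 to steady positive character there. The forecaster judged that the loss of conjugation between N1 and the double bond next to it would add to the cost. For the geometry, the forecaster pictured a stretched new carbon-carbon contact between C7 and C8. It reasoned that C7-N1 should be only partly elongated, since the nitrogen would have to stay close to the ring in order to reach C3. The forecaster assumed that making and breaking would stand at about the same stage and that the reaction would be close to thermoneutral, so it expected a central transition state.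

Now the structures themselves. The whole change is `C=[C:7](C)[NH2:1].N[CH:3]=[CH2:8]>>C=[C:7](C)[CH2:8][CH:3](N)[NH2:1]`, and partner A is `C=[C:7](C)[NH2:1]`, which bears N1 and C7, and partner B is `[CH2:8]=[CH:3]N`, which bears C3 and C8. As drawn, C7-C8 forms, N1-C3 forms and C7-N1 breaks. C3-C8 drops to a single bond. The product is `C=[C:7](C)[CH2:8][CH:3](N)[NH2:1]`, in which C3 carries two amino groups. At the saddle point the reacting atoms C7, C8, C3 and N1 make a ring of four atoms.

Take the geometry next. The optimised structure has C7-C8 measuring 1.64 Å at the transition state, against C7-C8 measuring 1.51 Å at the product end of the path. On this carbon-carbon distance, the blind forecast of 2.05 Å for C7-C8 at the transition state was 0.41 Å too long. The bond that has to open begins with C7-N1 measuring 1.41 Å at the reactant end of the path, and the saddle point shows C7-N1 measuring 1.55 Å at the transition state. The forecast of 1.95 Å for C7-N1 was 0.40 Å too long. The other new bond appears as N1-C3 measuring 1.93 Å.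

How far has each bond come? A word on terms: by bond order is meant the Wiberg bond order in the IAO basis, by charge the IAO charge, at B3LYP-D3(BJ)/def2-SVP. In the calculation C7-C8 has made 82% of its change in bond order at the transition state, and N1-C3 has made 48% of its change in bond order. For the bond to be given up, C7-N1 has made 25% of its change in bond order. Making thus runs ahead of breaking, whereas the forecaster had assumed that they would stand at about the same stage. Across the set, on average the three forming and breaking bonds stand at 52% of their change in bond order. As to where that puts the saddle point along the path, the blind forecast that the transition state would be central holds: the saddle point is central.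

That leaves your question about the height. For the energies, the level is M06-2X/def2-TZVP//B3LYP-D3(BJ)/def2-SVP in the gas phase and the energies are given in electronic energy, unless something else is named; a barrier is counted from the separated molecules. Reshaping the two molecules has its price: the electronic distortion energy of partner A at B3LYP-D3(BJ)/def2-SVP in the gas phase, 54.6 kcal/mol, is larger than that of partner B, 29.1 kcal/mol. Against this stands an electronic interaction energy of -24.9 kcal/mol between the two distorted partners at the transition state at B3LYP-D3(BJ)/def2-SVP in the gas phase. On the geometry's own level the climb comes out as a 58.7 kcal/mol barrier in electronic energy above the separated molecules at B3LYP-D3(BJ)/def2-SVP in the gas phase. The refined energy yields a 63.1 kcal/mol barrier in electronic energy above the separated molecules at M06-2X/def2-TZVP//B3LYP-D3(BJ)/def2-SVP in the gas phase. Concerning the height, the blind forecast of 42.0 kcal/mol for the barrier in electronic energy above the separated molecules at M06-2X/def2-TZVP//B3LYP-D3(BJ)/def2-SVP in the gas phase was 21.1 kcal/mol too low.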